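At the reactant end of the path no bond has started to change, and the two partners are the molecules drawn on the left of `CC[N+:9](=[CH2:1])[O-:2].CC(=O)[C:4]#[CH:7]>>CC[N:9]1[CH2:1][C:4](C(C)=O)=[CH:7][O:2]1`. As drawn, from left to right, this step is a 1,3-dipolar cycloaddition of a nitrone to an alkyne.

What does the nitrone bring to the step? Its reacting atoms make a chain of three, C1, N9 and O2. C1 is a methylene end, with two hydrogens, and it is double-bonded to N9. N9 carries the formal positive charge and an ethyl group. O2 is bonded to N9 alone and carries the formal negative charge.

What does the alkyne bring? Its reacting atoms are C4 and C7, joined by a triple bond. C7 is the terminal carbon and bears one hydrogen. C4 bears an acetyl group, attached through its carbonyl carbon.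

Which end of the nitrone meets which end of the alkyne? The product answers this from its connections. The methylene end C1 is bonded to C4, the carbon with the acetyl group. The oxygen O2 is bonded to C7, the carbon with the hydrogen. Two new bonds therefore appear: C1-C4 forms, and O2-C7 forms.

What becomes of the bonds already present? C1-N9 drops to a single bond. C4-C7 drops from a triple to a double bond. N9-O2 is drawn as a single bond on both sides of the reaction. No atom leaves, and the formal charges on N9 and O2 are gone from the drawn product.

What molecule stands at the product end? It is a ring of five atoms, running N9, C1, C4, C7, O2 and back to N9. The ethyl group stays on N9, next to both C1 and O2. C1 keeps its two hydrogens and now has single bonds on both sides. C4 keeps the acetyl group and C7 keeps its hydrogen, and these two carbons share the one double bond of the ring.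

What shape do the reacting atoms take between these two ends? At the saddle point C1, C4, C7, O2 and N9 form a ring of five atoms.

Energies are electronic, at B3LYP-D3(BJ)/def2-SVP in the gas phase, counted from the complex of the two partners; how far a bond has come means the share made of its change in Wiberg bond order between the path's two ends. This step's barrier is 10.9 kcal/mol and its reaction energy -48.8 kcal/mol. The saddle point has C1-C4 at 2.31 Å (bond order 0.27) and O2-C7 at 1.91 Å (bond order 0.43). 31%: so far, on the mean, the two forming bonds have come at the saddle point; over 223 steps of the class, computed alike, the median is 31%, and the middle eight tenths run from 28% to 33%: this step lies inside that span. Cut in two at their median reaction energy, -43.3 kcal/mol, these steps part so: the more downhill half has its saddle points at a median of 29%, the other half at 32%: in this class the bonds have come less far at the saddle points of the more downhill steps; this step is of the more downhill half. Three classes computed alike, in the order of their median reaction energies, each with that median and with the median of how far the bonds have come at its saddle points: this step's own class, 223 steps: -43.3 kcal/mol, 31%; 209 steps of the kind a four-electron ring opening of a 2H-oxete: -27.6 kcal/mol, 48%; 632 steps of the kind an electrocyclic ring opening of a cyclobutenone to a vinylketene: -1.5 kcal/mol, 59%. Eight of ten or more of the steps of this step's class keep within 3 points of its median; allow for as much on a next step of the class; less far the more downhill that next step is.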